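`[Rh+:3]<-1<-2<-3<-4([O:4]C(=[O:5])C)([N:1](C(=O)c5[cH:6]c(n(-c6cccc(OC)c6)c5C)C)OC)<-[c]5([c]4([c]1(C)[c-]3(C)[c]52C)C)C`

The amide nitrogen N1 with its methoxy group stays on the metal on both sides of this step, and the pyrrole ring keeps its methoxyphenyl group on nitrogen and its two methyl groups. The step runs as follows: `[Rh+:3]<-1<-2<-3<-4([O:4]C(=[O:5])C)([N:1](C(=O)c5[cH:6]c(n(-c6cccc(OC)c6)c5C)C)OC)<-[c]5([c]4([c]1(C)[c-]3(C)[c]52C)C)C>>[Rh+:3]<-1<-2<-3<-45([c:6]6c(C([N:1]5OC)=O)c(C)n(-c5cc(OC)ccc5)c6C)(<-[O:4]=C([OH:5])C)<-[c]5(C)[c]1([c]4([c]2(C)[c-]35C)C)C`. The drawing shows a metalation of an aromatic carbon by rhodium, with the proton passed to a bound carboxylate. An arrow in the drawing shows a ligand atom that lends electrons to the metal, and arrows from neighbouring carbons stand for one side-on hold. Both geometries and energies were obtained with a neural network potential, OrbMol v2. In the starting complex Rh3 carries pentamethylcyclopentadienyl and acetate. The drawing omits it, but at the start C6 is in contact with Rh3. In the drawing Rh3-C6 and H6-O5 form while C6-H6 breaks. The new ring through Rh3, N1, the amide carbonyl carbon and C6 holds five atoms, and at the end the acid stays on Rh3 through O4. The whole is neutral, as the charges drawn on the metal and on its ring cancel. Opening the carboxylate chelate comes before this step and is not in the barrier.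

A blind forecast was given the structures, the kind of step and a remark on the starting form, and no number. The forecaster counted a strongly donating ring and an anionic amide nitrogen on the metal, and took the free carbonyl oxygen O5 as the internal base. It reasoned that the contact already present had paid part of the cost of bringing the pyrrole to the metal, and that this electron-rich ring would donate well towards a cationic-like rhodium, favouring an early, concerted deprotonation with an electrophilic flavour. Against this it set the turn of the hydrogen towards O5, the neighbouring ring methyl crowding the forming metallacycle and the strain of the five-membered chelate at the saddle, and it settled on a moderate barrier in the usual range for this metal with acetate. It pictured a saddle with the metal-carbon bond almost formed and the carbon-hydrogen bond well stretched, the hydrogen still nearer carbon than oxygen. For the overall energy it weighed a strong rhodium-aryl bond and a new chelate against the anionic acetate turning into a weakly held neutral acid, judged that these roughly cancelled, and placed the end a little uphill of the start.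

The calculation traces the step through three stationary points, and the new metal-carbon bond comes first. Rh3-C6 moves from 2.41 Å through 2.15 Å at the saddle point to 2.03 Å. For Rh3-C6 at the saddle point the guess came to 2.20 Å, 0.05 Å too long. The hydrogen transfer runs alongside. C6-H6 is 1.08 Å in the first minimum and 1.36 Å at the saddle. On C6-H6 at the saddle point the forecaster said 1.37 Å, which is 0.01 Å too long. H6-O5 is 1.28 Å in the transition state and 0.99 Å in the second minimum. The guess that the hydrogen would still be nearer carbon than oxygen at the saddle did not hold. At the transition state the angle C6-H6-O5 comes to 171°. The oxygen on the metal and the new chelate complete the geometry. At the saddle point Rh3-O4 is 2.11 Å; it is 2.08 Å in the first minimum and 2.20 Å in the second minimum. At the saddle point the angle O4-Rh3-C6 comes to 97°. At the saddle point the angle N1-Rh3-C6 is 78°, in the second minimum 78°.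

The energies come last. OrbMol v2 imitates ωB97M-V/def2-TZVPD, and a small network taught at this level on similar steps corrected its electronic energies. Zero-point energy is missing from the electronic energies, while a hydrogen moves in this step. The scale is gas-phase electronic energy, from the starting form. The step climbs over a 13.7 kcal/mol barrier. The barrier is that of a single initial conformer. For the barrier the forecast came to 15.0 kcal/mol, 1.3 kcal/mol too high. The end lies 3.0 kcal/mol above the start. For end minus start the forecast was 1.5 kcal/mol, 1.5 kcal/mol too low.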